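Student: Which bonds change in this step, and how far apart do its barriers lie in two kinds of calculation on the same geometries?

Tutor: Let us start with the groups at the reacting atoms, which you can read straight off the drawing: `O=[N+]([O-])c1ccc([C:2]#[N+:6][CH2-:5])cc1.FC(F)(F)[C:9]#[CH:3]>>O=[N+]([O-])c1ccc([C:2]2=[N:6][CH2:5][CH:3]=[C:9]2C(F)(F)F)cc1`. As drawn, from left to right, this step is a 1,3-dipolar cycloaddition of a nitrile ylide to an alkyne. On the ylide, C2 carries a benzene ring, and a nitro group stands para to C2 on that ring. C2 has a triple bond to N6, which bears a formal positive charge. N6 is bonded to C5, a methylene end with a formal negative charge. On the alkyne, C3 carries one hydrogen and C9 carries the trifluoromethyl group, with a triple bond between these two carbons. Two bonds form: C2-C9 links the ring-bearing end of the ylide to the alkyne carbon with the trifluoromethyl group, and C5-C3 links the methylene end to the alkyne carbon with the hydrogen. The triple bonds C2-N6 and C9-C3 each become a double bond. The new ring in the product has five atoms, C2, N6, C5, C3 and C9. N6 is now a ring nitrogen with no hydrogen and C5 a ring methylene, and neither bears a formal charge. Gas phase, electronic energies, barriers from the complex of the two partners; the geometries come from B3LYP-D3(BJ)/def2-SVP. From B3LYP-D3(BJ)/def2-SVP to ωB97M-V/def2-TZVP this step's barrier goes from 3.6 kcal/mol to 4.3 kcal/mol: by +0.7 kcal/mol. Among the 42 steps of its class computed alike the median move is +1.2 kcal/mol; between +0.4 kcal/mol and +1.8 kcal/mol lie eight of ten: this step lies inside that span. Take the barrier at B3LYP-D3(BJ)/def2-SVP of a next step computed alike and add the median of its class; the barrier at ωB97M-V/def2-TZVP should lie within 0.8 kcal/mol of that: eight of ten or more of the counted steps lay inside. If nothing is added, this step's barrier at B3LYP-D3(BJ)/def2-SVP is 0.7 kcal/mol off the one at ωB97M-V/def2-TZVP; the class's median added gives a sum of 4.8 kcal/mol, 0.5 kcal/mol away: within the allowance. This step is one of the 42 steps counted.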